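Looking at `CC(=O)/[CH:6]=[N+:5](/C)[O-:3].C[C:4]([N+](=O)[O-])=[CH2:9]>>CC(=O)[C@@H:6]1[N:5](C)[O:3][CH2:9][C@@:4]1(C)[N+](=O)[O-]`, which bonds have to be made here, and which have to be given up?

The bonds to make are C6-C4 and O3-C9; what has to be given up is the second bond in each of C6-N5 and C4-C9, and each of these drops to a single bond. The step drawn here, read from left to right, is a 1,3-dipolar cycloaddition of a nitrone to an alkene.

Let us take the left side molecule by molecule. The nitrone is `CC(=O)/[CH:6]=[N+:5](/C)[O-:3]`: C6 bears one hydrogen and an acetyl group and is doubly bonded to N5. N5 carries a methyl group and the formal positive charge, and O3, singly bonded to N5, carries the formal negative charge. The alkene is `C[C:4]([N+](=O)[O-])=[CH2:9]`: C4 bears a methyl group and a nitro group and is doubly bonded to C9, a methylene end. On the right stands one molecule, `CC(=O)[C@@H:6]1[N:5](C)[O:3][CH2:9][C@@:4]1(C)[N+](=O)[O-]`, with a ring of five atoms, in the order C6, N5, O3, C9, C4. N5 and O3 carry no formal charge in this product. C6 and C4 are its two stereocentres, with the configuration as drawn.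

Each reaction energy is taken between the separate, relaxed molecules of the two sides; all energies are electronic energies in the gas phase; one set of geometries, optimised at B3LYP-D3(BJ)/def2-SVP, serves both levels. This step's reaction energy reads -24.5 kcal/mol at B3LYP-D3(BJ)/def2-SVP and -30.2 kcal/mol at ωB97M-V/def2-TZVP: a shift of -5.7 kcal/mol. In this class, with 482 steps counted, the median shift is -3.8 kcal/mol and eight of ten fall between -6.0 kcal/mol and -2.4 kcal/mol; this step is among those counted and lies inside that span. As to a further step of the class, its reaction energy at B3LYP-D3(BJ)/def2-SVP less 3.8 kcal/mol stands for the one at ωB97M-V/def2-TZVP, allowing 2.2 kcal/mol, as far as that span reaches from the median; that margin is on the change of level alone. Applied to this step, the rule turns -24.5 kcal/mol into -28.3 kcal/mol (less 3.8 kcal/mol), where ωB97M-V/def2-TZVP gives -30.2 kcal/mol; the two values lie 1.9 kcal/mol apart, inside the margin.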